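A piperazine ring, a triazole ring and a pair of benzene rings make up this molecule, and they are joined in a chain of substituents: `c1n(nnc1-c1ccc(OC(F)(F)F)cc1)[C:8](=[O:5])[N:7]1[C@H:2]([CH2:9][N:6]([CH2:4][CH2:1]1)C(=O)OC(C)(C)C)[c:3]1ccccc1`. The piperazine carries a benzene ring directly at C2, while a carbonyl group, C8, links its N7 to a ring nitrogen of the triazole. A carbon of the triazole bears the second benzene ring, which holds a trifluoromethoxy group para to that link. What happens here is a piperazine ring leaving its chair. The folding atoms are C4, C1, N7, C2, C9 and N6, in ring order. C4, C1 and C9 are plain methylene carbons, whereas C2 is a stereocentre bearing a hydrogen and the phenyl group through C3. N6 carries a tert-butoxycarbonyl group, and N7 carries the triazolyl carbonyl unit, with O5 on C8. C3 therefore sits on the ring atom beside N7 and neighbours the substituent there. Both geometries and energies rest on OrbMol v2, which is a neural network potential. The drawing leaves several questions open. Does C3 stand axial or equatorial in the chair? Which form does the ring reach from there, and how does its pucker vary along the path? How far does the carbonyl unit tilt about N7-C8, and what energy does the passage require?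

In the chair, C3 on C2 is axial. A chair with an axial group need not be the lower of the ring's two chairs. From the chair the ring goes over to a boat-like form. At the top of the barrier the ring's puckering amplitude comes to 0.54 Å; it is 0.55 Å in the chair and 0.70 Å in the boat-like form. The potential was trained to match ωB97M-V with def2-TZVPD. At the top of the barrier the tilt about N7-C8, counted from flat, comes to about 25°. Counting starts at the starting form, with gas-phase electronic energy, unless said otherwise. The path between the two forms crosses a saddle point 7.3 kcal/mol above the start in electronic energy, and the same passage carries a free energy barrier of 7.0 kcal/mol at 298 K (low modes treated after Grimme). A single initial conformer underlies the barrier. The step ends 3.5 kcal/mol above its start in electronic energy. The free energy of the step at 298 K comes to 3.5 kcal/mol. From the boat-like form, the path back to the chair requires 3.8 kcal/mol in electronic energy for the reverse step. The opposite chair lies beyond this step and was not computed.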